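`C[C:1]1(C)[N:2]=[N:9][C:5](CC#N)(CC#N)[S:7]1`

Two methyl groups sit on C1 and two cyanomethyl groups sit on C5, the two carbons on either side of S7 in the reaction `C[C:1]1(C)[N:2]=[N:9][C:5](CC#N)(CC#N)[S:7]1>>C[C:1](C)=[S+:7][C-:5](CC#N)CC#N.[N:2]#[N:9]`. The step drawn here, read from left to right, is a loss of dinitrogen from a 2,5-dihydro-1,3,4-thiadiazole to a reactive thiocarbonyl ylide, which goes on to a thiirane in the Barton-Kellogg olefination. The reactant is a five-membered ring of C1, N2, N9, C5 and S7, with the two nitrogens joined by a double bond and the sulfur linking the two carbons. Neither ring carbon carries a hydrogen, and each cyano group stands one methylene away from C5. As drawn, two bonds break, C1-N2 and N9-C5, and none forms. N2 and N9 leave as dinitrogen, a neutral molecule with a triple bond between them. The ring is gone, and what remains is an open chain running from C1 through S7 to C5: C1-S7 rises to a double bond, S7 bears a formal positive charge, and C5 bears a formal negative charge. Geometries from B3LYP-D3(BJ)/def2-SVP; on them electronic energies in the gas phase, barriers from the reactant at its lowest located minimum. This step's barrier reads 32.5 kcal/mol at B3LYP/def2-SVP and 32.4 kcal/mol at B3LYP-D3(BJ)/def2-SVP, a move by -0.1 kcal/mol. Computed alike, 36 steps of its class show a median move of -0.9 kcal/mol; eight of ten of those steps lie between -2.2 kcal/mol and -0.3 kcal/mol: this step lies over the upper end of that span. The median move of the class, -0.9 kcal/mol, falls short of the allowance in size, so the allowance weighs more; the B3LYP-D3(BJ)/def2-SVP barrier of a next step computed alike is estimated from its B3LYP/def2-SVP barrier by adding the class's median, and 1.3 kcal/mol is the allowance: of the steps counted, eight of ten or more bear that out. Left as it stands, this step's 32.5 kcal/mol at B3LYP/def2-SVP lies 0.1 kcal/mol from its barrier at B3LYP-D3(BJ)/def2-SVP; the sum comes to 31.6 kcal/mol with the median, 0.8 kcal/mol away: within the allowance; on this step the median added makes the miss larger, not smaller; the allowance is the longer of the span's two sides from the median, so a step beyond the end nearer the median can still lie within the allowance. This step is itself among the 36 steps counted.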